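Student: How far have the two new bonds come by the transition state of this step, and what does it cost to get there?

Tutor: Start from the drawing, because every later answer refers back to these atoms: `C=C[C:6]#[N+:2][O-:5].C[C:8](C)=[S:9]>>C=C[C:6]1=[N:2][O:5][C:8](C)(C)[S:9]1`

As drawn, from left to right, this step is a 1,3-dipolar cycloaddition of a nitrile oxide to a thiocarbonyl group.

Partner A is `C=C[C:6]#[N+:2][O-:5]`, which bears N2, O5 and C6, and partner B is `C[C:8](C)=[S:9]`, which bears C8 and S9. Now read the structures. In partner A, C6 carries the vinyl group and is triply bonded to N2, and N2 bears O5. In partner B, C8 carries two methyl groups and is doubly bonded to S9. Compare this with the product. Two bonds form, C6-S9 and O5-C8, and a ring of five atoms closes through C6, N2, O5, C8 and S9. S9-C8 drops to a single bond, and C6-N2 ends as a double bond.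

So what do we need to ask? How long are the two new contacts at the transition state? The optimised structure has a single imaginary frequency of 308i cm-1 and lengths of 2.48 Å for C6-S9 and 2.32 Å for O5-C8 at the transition state.

By bond order is meant the Wiberg bond order in the IAO basis, by charge the IAO charge, at B3LYP-D3(BJ)/def2-SVP. How far has each new bond come in those terms? C6-S9 has made 25% of its change in bond order at the transition state, and O5-C8 has made 22% of its change in bond order. What about the bonds already drawn in the partners? The transition state carries a C6-N2 bond order of 2.11, an S9-C8 bond order of 1.59 and an N2-O5 bond order of 1.40.

Where does this place the transition state between the two ends of the path? The saddle point is early, and along the path the bonds change in one stage.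

Now we can turn to energies. The level is PBE0-D3(BJ)/def2-TZVP//B3LYP-D3(BJ)/def2-SVP in the gas phase, the energies are given in free energy (low modes after Grimme, 1 M) and a barrier is counted from the complex of the two partners, unless something else is named. Which pair of frontier orbitals stands closer in energy? The gap from the HOMO of partner B to the LUMO of partner A at B3LYP-D3(BJ)/def2-SVP, 4.2 eV, is smaller than the gap from the HOMO of partner A to the LUMO of partner B at B3LYP-D3(BJ)/def2-SVP, 4.9 eV. What does it cost to bend each partner into shape? In the calculation, the electronic distortion energy of partner B at B3LYP-D3(BJ)/def2-SVP in the gas phase, 2.9 kcal/mol, is smaller than that of partner A, 12.8 kcal/mol. Next comes an electronic interaction energy of -16.0 kcal/mol between the two distorted partners at the transition state at B3LYP-D3(BJ)/def2-SVP in the gas phase.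

How high is the climb? The calculation gives a barrier of 9.7 kcal/mol above the complex of the two partners, in free energy (low modes after Grimme, 1 M) at PBE0-D3(BJ)/def2-TZVP//B3LYP-D3(BJ)/def2-SVP in the gas phase. And where does the step end? The computed path closes with a reaction energy that comes to -35.0 kcal/mol between the minima at the two ends of the path, in free energy (low modes after Grimme, 1 M) at PBE0-D3(BJ)/def2-TZVP//B3LYP-D3(BJ)/def2-SVP in the gas phase.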